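Here is the job as drawn: `CC(C)[C:6]1=[CH:1][C:2](=O)[C@@H:5]1F>>CC(C)/[C:6]([CH:1]=[C:2]=O)=[CH:5]/F`. C2-C5 breaks. C2-C1 rises to a double bond, C6-C5 rises to a double bond, and C1-C6 drops to a single bond. The ring opens, the fluorine stays on C5, the isopropyl group stays on C6, and C2 ends up in an open chain between C1 and its oxygen. As drawn, from left to right, this step is an electrocyclic ring opening of a cyclobutenone to a vinylketene.

Before I plan anything around this step, I want two things answered. How high is the barrier? And when somebody quotes me a barrier for one saddle point, which kind of energy is it, and where does the count start?

Start with the bare electronic energy. Unless something else is named, an energy here is an electronic energy at ωB97M-V/def2-TZVP on geometries from B3LYP-D3(BJ)/def2-SVP in the gas phase, and a barrier is counted from the reactant at its lowest located minimum. On that footing, the ring opening needs a barrier of 38.5 kcal/mol in electronic energy above the reactant at its lowest located minimum at ωB97M-V/def2-TZVP//B3LYP-D3(BJ)/def2-SVP in the gas phase.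

Now go through the other kinds of energy, one at a time. Zero-point energy is the vibrational energy that a molecule keeps even at absolute zero. Going from electronic energy to electronic energy with zero-point energy at B3LYP-D3(BJ)/def2-SVP in the gas phase lowers the barrier, counted from the reactant at its lowest located minimum, by 2.0 kcal/mol. With that term included, the opening needs a barrier of 36.5 kcal/mol in electronic energy with zero-point energy above the reactant at its lowest located minimum at ωB97M-V/def2-TZVP//B3LYP-D3(BJ)/def2-SVP in the gas phase.

Enthalpy is the next stop. Going from electronic energy to enthalpy at B3LYP-D3(BJ)/def2-SVP in the gas phase lowers the barrier, counted from the reactant at its lowest located minimum, by 1.9 kcal/mol. The calculation puts the step at a barrier of 36.6 kcal/mol in enthalpy above the reactant at its lowest located minimum at ωB97M-V/def2-TZVP//B3LYP-D3(BJ)/def2-SVP in the gas phase.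

Free energy is the kind a synthetic chemist usually asks about. Going from electronic energy to free energy (harmonic, 1 atm) at B3LYP-D3(BJ)/def2-SVP in the gas phase lowers the barrier, counted from the reactant at its lowest located minimum, by 2.3 kcal/mol. For the ring opening, that makes a barrier of 36.2 kcal/mol in free energy (harmonic, 1 atm) above the reactant at its lowest located minimum at ωB97M-V/def2-TZVP//B3LYP-D3(BJ)/def2-SVP in the gas phase.

The low modes are the next setting to change. Treated after Grimme, they give a barrier of 36.3 kcal/mol in free energy (low modes after Grimme, 1 atm) above the reactant at its lowest located minimum at ωB97M-V/def2-TZVP//B3LYP-D3(BJ)/def2-SVP in the gas phase.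

The standard state comes after that. The harmonic treatment now gives a barrier of 36.2 kcal/mol in free energy (harmonic, 1 M) above the reactant at its lowest located minimum at ωB97M-V/def2-TZVP//B3LYP-D3(BJ)/def2-SVP in the gas phase. The Grimme treatment gives a barrier of 36.3 kcal/mol in free energy (low modes after Grimme, 1 M) above the reactant at its lowest located minimum at ωB97M-V/def2-TZVP//B3LYP-D3(BJ)/def2-SVP in the gas phase.

Then there is the question of where the count starts. There is one molecule here and no partner to separate from, but the path has a reactant end of its own. Taking that minimum as the zero, the opening needs a barrier of 38.5 kcal/mol in electronic energy above the minimum at the reactant end of the path at ωB97M-V/def2-TZVP//B3LYP-D3(BJ)/def2-SVP in the gas phase.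

Where does the step lead, in energy terms, once the chain is open? The smaller basis gives a reaction energy in electronic energy between the minima at the two ends of the path at B3LYP-D3(BJ)/def2-SVP in the gas phase that comes to -3.5 kcal/mol. The main calculation gives a reaction energy in electronic energy between the minima at the two ends of the path at ωB97M-V/def2-TZVP//B3LYP-D3(BJ)/def2-SVP in the gas phase that comes to -0.6 kcal/mol.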